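Let us put the step on the board and take it slowly: `O=C(/C(C)=C/C)C[C@H]1C2=COC(/C=C/[C@H](CC)C)=CC2=C(C([C@]1([OH:3])C)=O)Cl.c1(cc[n+:6]([C:5](=O)C)cc1)N(C)C.C([O-:2])(C(C)C)=O>>C/C(C(C[C@@H]1[C@@](C)(C(C(=C2C1=COC(=C2)/C=C/[C@@H](C)CC)Cl)=O)[O:3][C:5](C)=O)=O)=C\C.CC(C(=O)[OH:2])C.CN(c1cc[n:6]cc1)C`. We begin with what sits around the reacting atoms. O3 carries H3 and stands on a ring carbon that also bears a methyl group and is joined to a ring ketone. C5 is the acetyl carbon, with its methyl group and its carbonyl oxygen, and it is bonded to N6. That N6 is the positively charged ring nitrogen of the pyridinium, and the dimethylamino group stands opposite it on the ring. O2 is the negatively charged oxygen of the isobutyrate. So O3-C5 and H3-O2 have to form, and C5-N6 and O3-H3 have to break. The change drawn is an acyl transfer from an acyl pyridinium ion to an alcohol, with a carboxylate taking the proton.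

What would one predict from these drawings alone? The forecaster was given the drawings, the changing bonds, the method and what was asked, and no number. The forecaster reasoned that the acetyl pyridinium should be a very strong acylating agent with an excellent leaving group. That would push the barrier down. The forecaster argued that the neighbouring carbonyl would make the tertiary O3 less nucleophilic. It expected a barrier somewhat above that of a simple alcohol. The forecaster pictured one concerted transition state. It reasoned that the strongly basic carboxylate should pull the proton early. The forecaster expected O3-H3 to be clearly stretched, with the proton slightly closer to O3 than to O2. It expected C5-N6 to be clearly lengthened as well.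

Now we can put the calculated structures side by side. On the reactant side we have C5-N6 measuring 1.47 Å at the path's reactant end and O3-H3 measuring 1.01 Å at the reactant end. The saddle point shows lengths of 1.82 Å for O3-C5 and 1.04 Å for H3-O2 and 1.55 Å for C5-N6 and 1.52 Å for O3-H3. On the leaving bond, the forecast of 1.85 Å for C5-N6 was 0.30 Å too long. The guess of 1.25 Å for O3-H3 was 0.27 Å too short.

We can also ask how much bonding each contact carries. GFN2-xTB gave the bond orders, of Wiberg's kind. Around C5, the computation gives O3-C5 with a bond order of 0.47 at the saddle and C5-N6 with a bond order of 0.78. Around H3, the optimised structure has O3-H3 with a bond order of 0.15 and H3-O2 with a bond order of 0.68.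

How high is the climb, then? Numbers mean gas-phase electronic energy, counted from the starting minimum; in that minimum the molecules form a single complex. The origin of both energies and geometries is OrbMol v2, a neural network potential. The potential imitates ωB97M-V with def2-TZVPD. A small network trained on like steps at the potential's target DFT level corrected each electronic energy. The step comes with a 10.6 kcal/mol barrier. The blind forecast of 14.0 kcal/mol for the barrier lay 3.4 kcal/mol too high. For the products, we write down a reaction energy that comes to -7.2 kcal/mol, from the first minimum to the last, the products lying together as one complex. One conformer and arrangement of the partners was followed, and a lower one may exist. Electronic energies hold no zero-point energy, while a hydrogen moves in this step. At the end of this path the pyridine has left the carbon; a shallow tetrahedral adduct on the way is not ruled out at the reference level.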